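On the left of `C[C:4](=[CH2:7])[O:6][CH2:3][C:1]#[C:9]c1cc(F)cc(F)c1>>C[C:4]([CH2:7][C:9](c1cc(F)cc(F)c1)=[C:1]=[CH2:3])=[O:6]`, C4 carries a methyl group and O6, and it is double-bonded to the methylene end C7. O6 is joined on its other side to the methylene C3, and C3 is attached to the alkyne carbon C1. C1 is triple-bonded to C9, and C9 carries the aryl ring with its two fluorines. On the right, C7 hangs on C9, while C9, C1 and C3 make up an allene with C3 as its methylene end. C4 and O6 have become a ketone, with the methyl group still on C4.

The step drawn here, read from left to right, is a propargyl Claisen-type [3,3]-sigmatropic rearrangement to an allene.

In the drawing, C7-C9 forms and O6-C3 breaks. C4-O6 rises to a double bond, C3-C1 rises to a double bond, C1-C9 drops from a triple to a double bond, and C7-C4 drops to a single bond. The reacting atoms C7, C4, O6, C3, C1 and C9 form a ring of six atoms at the transition state.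

The forecaster reasoned that nothing here requires an intermediate, so the path should run in a single stage. The forecaster expected the step to release energy in forming the carbonyl. It reasoned that a transition state of this kind should be central. The forecaster thought O6-C3 would break ahead of the forming C7-C9, since the weaker carbon-oxygen bond should stretch further than the new bond forms. It reasoned that the difluorophenyl ring on C9 should lower the barrier a little. It expected the methyl group on C4 to help as well. The forecaster guessed a barrier from these two groups.

Now to the path, starting from the reactant end. For what comes next, unless the sentence names something else, read every energy as electronic energy at B3LYP-D3(BJ)/def2-SVP in the gas phase and every barrier as measured from the minimum at the reactant end of the path. By bond order is meant the Wiberg bond order in the IAO basis.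

Where does the transition state lie? The transition state lies at 40% of the stretch of the path in which the bonds change. The atoms to follow are C7 and C9, along with O6 and C3. At the top, look at C7-C9 and O6-C3: 40% into the stretch of the path in which the bonds change, the electronic energy at B3LYP-D3(BJ)/def2-SVP in the gas phase stands at 25.7 kcal/mol above the minimum at the reactant end of the path; C7-C9 is 2.19 Å long (bond order 0.34), O6-C3 is 1.80 Å long (0.52). The blind forecast that the transition state would be central holds: the two forming and breaking bonds have made 40% of their change in bond order at the transition state, on average: by that measure (under 40% early, over 60% late) it is central; where it lies on the way, in per cent of the stretch, is another measure.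

The climb comes out as a 29.8 kcal/mol barrier in electronic energy above the minimum at the reactant end of the path at ωB97M-V/def2-TZVP//B3LYP-D3(BJ)/def2-SVP in the gas phase. Beside it stands a 25.7 kcal/mol barrier in electronic energy above the minimum at the reactant end of the path at B3LYP-D3(BJ)/def2-SVP in the gas phase. The blind forecast of 29.0 kcal/mol for the barrier in electronic energy above the minimum at the reactant end of the path at B3LYP-D3(BJ)/def2-SVP in the gas phase came out 3.3 kcal/mol too high.

Do C7-C9 and O6-C3 change in one go or one after the other? The blind forecast that O6-C3 would change before C7-C9 along the path has the numbers leaning for it: the bond orders put O6-C3 ahead, though the lead is not wide enough on every measure for a firm call. As for the profile, the forecast that the path would run in one stage holds: the path runs in one stage.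

Then look again at C7-C9 and O6-C3: 75% into the stretch of the path in which the bonds change, the electronic energy at B3LYP-D3(BJ)/def2-SVP in the gas phase stands at 8.0 kcal/mol above the minimum at the reactant end of the path; C7-C9 is 1.78 Å long (bond order 0.79), O6-C3 is 2.15 Å long (0.12). The path goes on beyond the point at 75% of that stretch: the energy there is still 33.4 kcal/mol above the minimum at the product end of the path. The step as a whole has a reaction energy that comes to -25.4 kcal/mol in electronic energy between the minima at the two ends of the path at B3LYP-D3(BJ)/def2-SVP in the gas phase.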